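`[CH:4]#[N+:5][S-:1].CC(=O)O[CH:9]=[C:3](C)C>>CC(=O)O[C@H:9]1[S:1][N:5]=[CH:4][C:3]1(C)C`

`FC(F)[C:4]#[N+:5][S-:1].CC(=O)O[CH:9]=[C:3](C)C>>CC(=O)O[C@@H:9]1[S:1][N:5]=[C:4](C(F)F)[C:3]1(C)C`

The two reactions shown share their class: either one, taken from left to right as drawn, is a 1,3-dipolar cycloaddition of a nitrile sulfide to an alkene.

The hydrogen member and the difluoromethyl member have the same alkene on the left-hand side: C3 and C9 share the double bond, C9 carries the acetate ester and one hydrogen, and C3 carries two methyl groups. Beside the alkene stands the nitrile sulfide, a chain of C4, N5 and S1, with a triple bond from C4 to N5, a positive charge on N5 and a negative charge on S1. The right-hand side of each reaction is a single molecule with one five-membered ring. That ring runs S1, N5, C4, C3, C9 and back to S1. Two bonds are new on the right-hand side: C4-C3 and S1-C9. The triple bond and the alkene double bond are gone: C4-N5 is now a double bond, and C3-C9 drops to a single bond. The two charges are gone as well. The one group that is changed is the group on C4: a hydrogen in the hydrogen member, a difluoromethyl group in the difluoromethyl member. It sits directly on an atom whose bonds change, on each side: at the carbon end of the nitrile sulfide on the left, and on the ring carbon between N5 and C3 on the right.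

Two reaction energies within 1.0 kcal/mol of each other are too close to call; otherwise the more negative one is named as the lower; structures are not part of the comparison: reactants and products are the gas-phase ones in both media; both reaction energies are defined alike: the difference between the separate, relaxed molecules of the two sides, with the left-hand side subtracted; what is compared throughout is the electronic reaction energy at B3LYP-D3(BJ)/def2-SVP.

Taken in the gas phase, the reaction energy is -44.0 kcal/mol in the hydrogen member's case and -51.6 kcal/mol in the difluoromethyl member's, so that the difluoromethyl member lies 7.6 kcal/mol lower.

The reaction energies in a conductor-like polarizable continuum model of toluene are -43.0 kcal/mol (the hydrogen member) and -50.8 kcal/mol (the difluoromethyl member); the two differ by 7.8 kcal/mol, with the difluoromethyl member the lower.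

The difluoromethyl member's reaction energy less the hydrogen member's equals the energy of an exchange on paper, in which the difluoromethyl member's reaction runs forwards and the hydrogen member's backwards.

On going from the gas phase to the conductor-like model of toluene the reaction energy of the hydrogen member shifts by +1.0 kcal/mol, the one of the difluoromethyl member by +0.8 kcal/mol; that takes the difference from -7.6 kcal/mol to -7.8 kcal/mol: a change of 0.2 kcal/mol.

From 621 reactions of this class 1,131 pairs were formed and counted: one reaction energy shifts by 1.4 kcal/mol and a pair's difference by 0.4 kcal/mol (median sizes); in eight pairs out of ten the difference changes by 0.8 kcal/mol at most; 879 pairs can be ranked in the gas phase, and in the conductor-like model of toluene the ranking is unchanged in 854, reversed in 1 and lost, as too close, in 24; this pair is part of that count.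

For one more pair from the class, the difference in the conductor-like model of toluene can be put equal to the one in the gas phase, a rule that is off by 0.8 kcal/mol or less eight times out of ten; of the 879 ranked pairs the ranking survives in 854; for a single reaction energy the median shift is 1.4 kcal/mol, two times the difference's 0.4 kcal/mol or more; agreement between the two settings is counted; the accuracy of the continuum model is a separate matter.

This pair: a change of 0.2 kcal/mol in the difference, within the 0.8 kcal/mol that covers eight pairs in ten; in the gas phase as in the conductor-like model of toluene, the lower reaction energy belongs to the difluoromethyl member.

How often such an estimate holds was counted on some computed cases of the class; for further cases it may hold less often.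

With the geometries unchanged, a better level, ωB97M-V/def2-TZVP, gives gas-phase reaction energies of -53.0 kcal/mol for the hydrogen member and -61.0 kcal/mol for the difluoromethyl member.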